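The bonds to be made in `C[Si](C)(C)[CH:5]=[N+:3]=[N-:2].CC(=O)[C:1]#[CH:7]>>CC(=O)[C:1]1=[CH:7][C@H:5]([Si](C)(C)C)[N:3]=[N:2]1` are C5-C7, which joins the diazo carbon to the alkyne carbon bearing hydrogen, and N2-C1, which joins the terminal nitrogen of the diazo group to the alkyne carbon bearing the acetyl group. No bond breaks outright; in the same step C5-N3 drops to a single bond and the triple bond C7-C1 becomes a double bond. The dipole partner is trimethylsilyldiazomethane: C5 carries one hydrogen and a trimethylsilyl group and is double-bonded to N3, which has a formal positive charge and is double-bonded in turn to the terminal N2, with its formal negative charge. The other partner is methyl ethynyl ketone, a terminal alkyne: C7 carries a hydrogen, and C1 is bonded to the carbonyl carbon of the acetyl group. The product holds a new five-membered ring of the atoms C1, C7, C5, N3 and N2; C5 is now a saturated stereocentre, C7 a ring alkene carbon, and N3 and N2 carry no formal charge.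

This reaction's class has a card (the numbers of one class's reactions, counted together), which rests on 48 reactions of our own computing; each is, as drawn, a 1,3-dipolar cycloaddition of a diazo compound to an alkyne; all of them pair a diazo compound with a terminal alkyne; where a reaction has more than one path, the card counts the one that bonds the substituted carbon of the alkyne to the nitrogen end of the dipole. From member to member of the card the group on the diazo carbon and the group on the triple bond change; as drawn they differ in nothing else. The setting: electronic energy, ωB97M-V/def2-TZVP//B3LYP-D3(BJ)/def2-SVP, the gas phase; a barrier is measured from the separated molecules. Eight of ten barriers of the card lie between 11.1 kcal/mol and 18.4 kcal/mol; the median is 15.1 kcal/mol. On its own members, one left out at a time, the card's estimate errs by 2.2 kcal/mol on the mean and stays within two kcal/mol for 44% of them. Without this reaction in the count the card's median, its estimate, is 15.2 kcal/mol. Computed, this reaction's barrier comes to 11.0 kcal/mol. Against the card's middle eight tenths this barrier lies at the span's lower edge, within 0.1 kcal/mol of that end. At 4.2 kcal/mol too high, the estimate's miss is larger than the card's mean error of 2.2 kcal/mol. At the saddle point, the card has C5-C7 between 2.15 Å and 2.25 Å in eight of ten reactions and estimates 2.21 Å; calculated: 2.07 Å; the card has N2-C1 between 2.30 Å and 2.54 Å in eight of ten reactions and estimates 2.38 Å; calculated: 2.55 Å.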